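A: We begin at the reactant end, with the step as drawn: `CO[C:7](=O)[C@:8]1(C)[CH:3]=[CH:4][C:2](C(C)=O)=[CH:1]1>>CO[C:7](=O)[C@H:3]1[C:8](C)=[CH:1][C:2](C(C)=O)=[CH:4]1`. The left-hand ring has five carbon atoms. Going round it we pass C8, C3, C4, C2 and C1. C8 is the saturated ring atom and carries the methyl group and the ester group, whose carbonyl carbon is C7. C2 carries the acetyl group. The two ring double bonds are C3-C4 and C2-C1.

B: Now the right-hand side.

A: There C3 is the saturated ring atom, and it carries the ester group through C7, along with one hydrogen. The two ring double bonds are C8-C1 and C4-C2. As drawn, from left to right, this step is a [1,5]-sigmatropic shift of an acyl group around a cyclopentadiene ring.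

B: Name the bonds that have to change, and tell me what stays in place.

A: C7-C8 breaks and C7-C3 forms. C3-C4 drops to a single bond. C2-C1 drops to a single bond. C8-C1 rises to a double bond. C4-C2 rises to a double bond. The methyl group stays on C8, the acetyl group stays on C2, and C1, C3 and C4 each keep their hydrogen.

B: So C7 is the atom to watch, and C8 and C3 are ring neighbours.

A: We follow it along the path. The level is B3LYP-D3(BJ)/def2-SVP in the gas phase and the energies are given in electronic energy, unless something else is named; a barrier is counted from the minimum at the reactant end of the path.

B: What do you mean by bond order?

A: By bond order is meant the Wiberg bond order in the IAO basis. The path runs in one stage.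

B: Take C7 at the opening of the stretch in which the bonds change. How far does it stand from C8 and from C3?

A: 2% of the way along the stretch of the path in which the bonds change the electronic energy at B3LYP-D3(BJ)/def2-SVP in the gas phase lies 6.5 kcal/mol above the minimum at the reactant end of the path; C7-C3 measures 2.27 Å (bond order 0.05), C7-C8 measures 1.56 Å (0.86).

B: How high is the barrier?

A: The climb comes out as a barrier of 27.1 kcal/mol at B3LYP-D3(BJ)/def2-SVP in the gas phase, in electronic energy, above the minimum at the reactant end of the path. Beside it the calculation places a barrier of 29.7 kcal/mol at ωB97M-V/def2-TZVP//B3LYP-D3(BJ)/def2-SVP in the gas phase, in electronic energy, above the minimum at the reactant end of the path.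

B: How far has the change in bond order gone at the transition state?

A: The two forming and breaking bonds have made 49% of their change in bond order at the transition state, on average: by that measure (under 40% early, over 60% late) it is central; where it lies on the way, in per cent of the stretch, is another measure.

B: Where does the transition state lie on the stretch?

A: The transition state is reached at 51% of the stretch of the path in which the bonds change.

B: Look at C7 there. What are its distances to C3 and C8?

A: 51% of the way along the stretch of the path in which the bonds change the electronic energy at B3LYP-D3(BJ)/def2-SVP in the gas phase lies 27.1 kcal/mol above the minimum at the reactant end of the path; C7-C3 measures 1.91 Å (bond order 0.41), C7-C8 measures 1.91 Å (0.42). The path goes on beyond the point at 51% of that stretch: the energy there is still 32.4 kcal/mol above the minimum at the product end of the path. The step carries a -5.3 kcal/mol reaction energy at B3LYP-D3(BJ)/def2-SVP in the gas phase, in electronic energy, between the minima at the two ends of the path.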